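`CC(=O)[N-:5]/[N+:8](C)=[N:7]/C.C/[CH:4]=[CH:6]/C>>CC(=O)[N:5]1[N:8](C)[N:7](C)[C@H:4](C)[C@H:6]1C`

`CC(=O)[N-:5]/[N+:8](C)=[N:7]/C.CO/[CH:6]=[CH:4]/C>>CO[C@H:6]1[N:5](C(C)=O)[N:8](C)[N:7](C)[C@@H:4]1C`

Each of the two reactions drawn here, read from left to right, is a 1,3-dipolar cycloaddition of an azimine to an alkene.

The single change between the two structures is the group on C6, an alkene carbon that gains a bond in the reaction: the methyl member carries a methyl group there, and the methoxy member carries a methoxy group, joined to C6 through its oxygen. The azimine is the same molecule in both reactions, a chain of three nitrogens. N5, a terminal nitrogen with the formal negative charge, bears an acetyl group. N8, the middle nitrogen with the formal positive charge, bears a methyl group. N7, the other terminal nitrogen, also bears a methyl group and is drawn with a double bond to N8. The alkene has its double bond between C4 and C6, and C4 carries a methyl group in both members. In each reaction two bonds form, N7-C4 and N5-C6, and as drawn no bond breaks. N7-N8 drops to a single bond, and C4-C6 drops to a single bond. Each product is an uncharged, saturated five-membered ring running through N5, N8, N7, C4 and C6 and back to N5, with every substituent of the starting molecules still in place.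

A gap is called only where it is larger than 1.0 kcal/mol; both members' barriers are counted from the separated molecules; the level and the medium stay the same throughout: B3LYP-D3(BJ)/def2-SVP, in the gas phase; both kinds of energy are computed on one set of geometries, optimised at B3LYP-D3(BJ)/def2-SVP, with the harmonic frequencies from there; a zero-point-corrected energy holds the electronic energy and the zero-point energy of the harmonic vibrations. Where a member can go endo or exo, its endo transition state is the one taken; the exo paths are not compared here. Endo and exo go by the alkene's methyl group here, and not by the group that is varied.

The methyl member comes to a barrier of 7.9 kcal/mol in electronic energy, the methoxy member to one of 5.5 kcal/mol, a gap of 2.4 kcal/mol with the methoxy member as the lower.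

For the methyl member the barrier in the zero-point-corrected energy is 9.8 kcal/mol, for the methoxy member it is 7.2 kcal/mol: the methoxy member has the lower barrier, by 2.6 kcal/mol.

With the change of the kind of energy the methyl member's barrier moves by +1.9 kcal/mol and the methoxy member's by +1.7 kcal/mol; the methoxy member's barrier less the methyl member's makes a gap of -2.4 kcal/mol before the change and of -2.6 kcal/mol after, a move of 0.2 kcal/mol.

With 189 pairs of 162 reactions of this class counted, a single barrier moves by a median of 1.7 kcal/mol, the gap of a pair by a median of 0.2 kcal/mol, signs left aside; eight of ten gaps stay within 0.4 kcal/mol; 117 of the pairs have a gap that is called in electronic energy: in the zero-point-corrected energy the order is kept in 112 of these, turned round in none and too close to call in 5; this pair is among those counted.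

For a further pair of this class, take the gap in electronic energy as the estimate of the gap in the zero-point-corrected energy, usually to within 0.4 kcal/mol; against a gap's 0.2 kcal/mol, a barrier's own median move is 1.7 kcal/mol: twice as much or more; the 0.4 kcal/mol comes from the spread of the gaps' moves and says nothing of the error of the harmonic treatment.

Here the gap moves by 0.2 kcal/mol, which is within the allowance of 0.4 kcal/mol; the pair's order holds: the methoxy member has the lower barrier in electronic energy and in the zero-point-corrected energy.

How often such an estimate holds was counted on some computed cases of the class; for further cases it may hold less often.

Outside that comparison, on the same geometries, the more reliable ωB97M-V/def2-TZVP gives electronic barriers of 15.4 kcal/mol for the methyl member and 14.2 kcal/mol for the methoxy member.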